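Which groups sit on or next to the reacting atoms in `C[N+:6](=[CH2:2])[N-:8]C(=O)c1ccccc1.[CH:5]#[CH:1]>>C[N:6]1[CH2:2][CH:5]=[CH:1][N:8]1C(=O)c1ccccc1`? The left side holds two molecules. One carries a methyl group on N6, a benzoyl group on N8, and a methylene end, C2, doubly bonded to N6. The other is acetylene, with one hydrogen on each of C5 and C1. As drawn, from left to right, this step is a 1,3-dipolar cycloaddition of an azomethine imine to an alkyne.

Where do the formal charges stand? N6 bears the plus charge and its neighbour N8 the minus charge. The product `CN1CC=CN1C(=O)c1ccccc1` bears none.

Which bonds are new on the product side? C2-C5 forms between the methylene carbon and one alkyne carbon, and N8-C1 forms between the nitrogen that bears the benzoyl group and the other alkyne carbon.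

Which bonds are gone? No pair of bonded atoms parts. C2-N6 drops to a single bond, and C5-C1, triple on the left, is a double bond on the right.

What ring results? The two new bonds close a five-membered ring with N6 and N8 as neighbours, and C2 is a ring methylene between N6 and C5.

The energies are electronic, in the gas phase; each reaction energy is taken between the separate, relaxed molecules of the two sides; one set of geometries, optimised at B3LYP-D3(BJ)/def2-SVP, serves both levels. From B3LYP-D3(BJ)/def2-SVP to ωB97M-V/def2-TZVP this step's reaction energy goes from -63.0 kcal/mol to -61.1 kcal/mol; that is a shift of +1.9 kcal/mol. Over 137 counted steps of this class, the same change of level shifts the reaction energy by +1.7 kcal/mol in the median, by +0.7 kcal/mol to +2.8 kcal/mol in eight of ten; this step is among those counted and lies inside that span. On a further step of the class, the reaction energy at ωB97M-V/def2-TZVP is estimated as the one at B3LYP-D3(BJ)/def2-SVP plus 1.7 kcal/mol; 1.1 kcal/mol is the margin (how far that span reaches from its median); what the margin covers is the shift's spread among the counted steps, not the error of either level. On this step: -63.0 kcal/mol plus 1.7 kcal/mol gives -61.3 kcal/mol; the value computed at ωB97M-V/def2-TZVP is -61.1 kcal/mol, a gap of 0.2 kcal/mol, inside the margin.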